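The bonds to make and to break are named by their atom labels in the drawing of the step: `CC(=O)OC[C:1](=[O:7])[N-:6][N+:4]#[C:9]c1ccccc1>>CC(=O)OC[c:1]1[o:7][c:9](-c2ccccc2)[n:4][n:6]1`. The step drawn here, read from left to right, is a ring closure of an N-acyl nitrile imine to a 1,3,4-oxadiazole.

C9-O7 is the new bond on the product side, and no pair of atoms joined on the left comes apart on the right. On the left stands an open chain. C1 is a carbonyl carbon, double-bonded to O7 and single-bonded to N6, and its third neighbour is a methylene carbon that carries the acetate ester through oxygen. N6 bears a formal negative charge and is joined to N4. N4 bears a formal positive charge and is triple-bonded to C9, which carries the phenyl ring. The reactant is neutral overall, with its two formal charges on neighbouring nitrogens. On the right stands a five-membered ring made of C1, O7, C9, N4 and N6, with no formal charge on any atom. O7 is the ring oxygen, bonded to both C1 and C9. In the ring written with localised bonds, C1-O7 drops to a single bond and N6-C1 rises to a double bond. C9-N4, a triple bond on the left, is a double bond on the right. N4 and N6 are the two adjacent ring nitrogens. The methylene carbon with its ester stands on C1 and the phenyl ring on C9, and these two ring carbons flank O7.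

The comparison is of electronic energies in the gas phase; the geometries come from B3LYP-D3(BJ)/def2-SVP and stay the same at both levels; by reaction energy is meant the difference between the reactant and the product, each at its lowest located minimum. From B3LYP/def2-SVP to B3LYP-D3(BJ)/def2-SVP this step's reaction energy goes from -29.0 kcal/mol to -29.9 kcal/mol: a shift of -0.9 kcal/mol. In this class, with 134 steps counted, the shift has its median at -0.9 kcal/mol; -1.0 kcal/mol to -0.5 kcal/mol holds eight of ten; this step, one of those counted, lies inside that span. On a further step of the class, its reaction energy at B3LYP/def2-SVP less 0.9 kcal/mol stands for the one at B3LYP-D3(BJ)/def2-SVP, usually to within 0.4 kcal/mol, that span's farthest reach from its median; it is the shift's spread that the margin measures: how near either level comes to the true value is another matter. On this step -29.0 kcal/mol less 0.9 kcal/mol gives -29.9 kcal/mol, which is the value computed at B3LYP-D3(BJ)/def2-SVP to the tenth.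

How often such an estimate holds was counted on some computed cases of the class; for further cases it may hold less often.

For steps of this kind the more reliable ωB97M-V/def2-TZVP puts the reaction energy about 9 kcal/mol lower than B3LYP-D3(BJ)/def2-SVP does, which would make it about -39 kcal/mol for this step.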